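The bonds to be made and broken are read from the atom labels of the reaction as drawn, `CC(=O)[CH:3]=[N+:7]=[N-:4].CC[C:6](C)=[S:1]>>CC[C@@:6]1(C)[N:4]=[N:7][C@@H:3](C(C)=O)[S:1]1`. As drawn, from left to right, this step is a 1,3-dipolar cycloaddition of a diazo compound to a thiocarbonyl group. The diazo partner holds the chain C3, N7, N4: C3 carries a hydrogen and an acetyl group and is double-bonded to N7, which has a formal positive charge, and N7 is double-bonded to the terminal N4, which has a formal negative charge. In the thiocarbonyl partner, the sulfur atom S1 is double-bonded to C6, and C6 carries a methyl group and an ethyl group. Two bonds form: C3-S1 joins the carbon end of the diazo chain to sulfur, and N4-C6 joins its nitrogen end to the thiocarbonyl carbon. C3-N7 drops to a single bond, and S1-C6 drops to a single bond. The product is a ring of five atoms in which N7 and N4 carry no formal charge; C3 and C6 are each drawn as stereocentres, C3 with its hydrogen and acetyl group, C6 with its methyl and ethyl groups. B3LYP-D3(BJ)/def2-SVP, gas phase, for energies, geometries and harmonic frequencies alike; in this class two molecules meet at the saddle point, and both barriers count from the separated molecules. A barrier with zero-point energy is the electronic barrier plus the change in the energy that vibrations retain at absolute zero. In electronic energy the barrier is 5.1 kcal/mol, with zero-point energy 6.6 kcal/mol: this step's correction comes to +1.5 kcal/mol. Counted over 44 of the class's steps, the correction has a median of +1.4 kcal/mol; the middle four fifths reach from +1.0 kcal/mol to +1.8 kcal/mol; the step told here lies inside that range. With only the electronic barrier of a further step in hand: add 1.4 kcal/mol, keep 0.4 kcal/mol as margin; at least four of five counted steps lay inside. Tried on this step: 5.1 kcal/mol and 1.4 kcal/mol add up to 6.5 kcal/mol; the calculation gives 6.6 kcal/mol: 0.1 kcal/mol off, inside the margin.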